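The bonds to be made and broken are read from the reaction as drawn, `O=[C:1]=[CH:4]/[CH:3]=[CH:2]\[CH:8]=[CH:5]/c1ccccn1>>O=[C:1]1[CH:4]=[CH:3][CH:2]=[CH:8][C@H:5]1c1ccccn1`. One bond is made, C1-C5, and in the drawing no pair of bonded atoms comes apart. On the left stands an open chain of six carbons with a ketene at one end and a pyridine ring at the other; on the right stands a ring ketone that bears the same pyridine ring. The step drawn here, read from left to right, is a six-electron ring closure of a dienylketene to a cyclohexa-2,4-dienone.

Read along the chain, the reactant has C1 as the ketene carbon, double-bonded to oxygen and to C4. C4 is joined by a single bond to C3, C3 by a double bond to C2, C2 by a single bond to C8, and C8 by a double bond to C5. The two ends of this chain, C1 and C5, are the atoms that become bonded.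

Closing C1-C5 gives a ring of six carbons, in the order C1, C4, C3, C2, C8, C5. Around that ring the drawn double bonds shift by one position. C1-C4 drops to a single bond, C3-C2 drops to a single bond, and C8-C5 drops to a single bond. C4-C3 rises to a double bond, and C2-C8 rises to a double bond. The carbon-oxygen double bond at C1 is drawn alike on both sides: the ketene carbon of the reactant is the carbonyl carbon of the product.

As for what the reacting atoms bear, C1 has no hydrogen, and its one group beyond the chain is that oxygen. C5 bears one hydrogen and the pyridine ring, which is joined through the ring carbon next to the ring nitrogen, so that nitrogen stands two bonds from C5. C4, C3, C2 and C8 each bear one hydrogen and no other group. In the reactant C5 has three neighbours; in the product it has four, namely hydrogen, C1, C8 and the pyridine carbon, and it is drawn as a stereocentre of one configuration. C1 goes from two neighbours to three. These statements concern connectivity as drawn; the course of the bond changes along the path belongs to the calculation.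

A bond's progress is the share made of its change in Wiberg bond order from end to end of the path; the energies, electronic, in the gas phase, at B3LYP-D3(BJ)/def2-SVP, count from the minimum at the reactant end of the path. This step's barrier is 11.2 kcal/mol and its reaction energy -25.3 kcal/mol. At the saddle point C1-C5 measures 2.28 Å (bond order 0.27). The forming bond has come 27% of its way at the saddle point; the 176 steps of its class computed alike show a median of 26%, eight of ten between 24% and 29%: this step lies inside that span. Of these steps the half with a reaction energy of -29.4 kcal/mol or under has its saddle points at a median of 25%, the other half at 28%: in this class the bonds have come less far at the saddle points of the more downhill steps; this step is of the less downhill half. Three classes, computed alike and ordered by their median reaction energies, each with that median and, behind it, the median of how far the bonds have come at its saddle points: 35 steps of the kind a 1,3-dipolar cycloaddition of a nitrile ylide to an imine: -56.2 kcal/mol, 26%; this step's own class, 176 steps: -29.4 kcal/mol, 26%; 421 steps of the kind an azide-tetrazole ring closure: +1.0 kcal/mol, 36%. Within 3 points of the median of this step's class: there lie eight of ten or more of its steps, and so much a next step of the class has to allow for; less far the more downhill that next step is. At the more reliable ωB97M-V/def2-TZVP the median reaction energy for the azide-tetrazole ring closure would be about -5 kcal/mol in place of +1.0 kcal/mol, so over half of the steps counted for it are downhill, not uphill.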